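Take this step, class, as a forecaster first met it: `CC[N+:2](=[CH2:5])[O-:4].C[C:8](C)=[CH:1]C(=O)C(F)(F)F>>CC[N:2]1[CH2:5][C:8](C)(C)[C@@H:1](C(=O)C(F)(F)F)[O:4]1`. The first thought on seeing it would be that C8, with its two methyl groups, becomes a quaternary carbon. The step drawn here, read from left to right, is a 1,3-dipolar cycloaddition of a nitrone to an alkene. Partner A is `[CH2:5]=[N+:2]([O-:4])CC`, which bears N2, O4 and C5, and partner B is `C[C:8](C)=[CH:1]C(=O)C(F)(F)F`, which bears C1 and C8. Read the drawing with me: two bonds must form, C5-C8 and O4-C1, and a five-membered ring closes.

What did that quaternary carbon mean to the forecaster? The forecaster reasoned that a carbon-carbon bond to such a centre would be costly to build. C5-C8 should then stay long at the transition state, and O4-C1 should be correspondingly further on. And the barrier? The forecaster judged the methylene end of partner A reactive and unhindered. The forecaster thought the trifluoroacetyl group a very strong acceptor that would lower the barrier as well. The two methyl groups should raise it, and the forecaster reasoned that its figure could come from balancing these effects. What would the transition state look like? Two strong new sigma bonds should make the step quite exothermic, and that would put the transition state before the midpoint. The forecaster reasoned that asynchrony would keep it from being very early, and it concluded that the transition state would be central.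

Now you turn to the calculation. How many stages does the path have? The path runs in one stage. The saddle point on it has a single imaginary frequency of 430i cm-1.

Start with C5-C8, the bond between the two carbon ends. How long is it there? The calculation finds a C5-C8 distance of 1.95 Å at the transition state, and then a C5-C8 distance of 1.55 Å at the product end of the path. On that bond, the blind forecast of 2.40 Å for C5-C8 at the transition state came out 0.45 Å too long.

Now take O4-C1, the bond at the oxygen end. The optimised structure has an O4-C1 distance of 2.40 Å, and then an O4-C1 distance of 1.41 Å at the product end of the path. The blind forecast of 2.05 Å for O4-C1 at the transition state came out 0.35 Å too short.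

Next come bond orders and charges. The charges are IAO charges and the bond orders are of Wiberg's kind, in the IAO basis, at B3LYP-D3(BJ)/def2-SVP. How far have the two bonds come? The bond order of O4-C1 at the transition state, 0.20, is smaller than that of C5-C8, 0.53. C5-C8 stands at 55% of its change in bond order at the transition state, and O4-C1 stands at 20% of its change in bond order. On average the two forming bonds stand at 38% of their change in bond order. As for the look of the saddle point, the blind forecast that the transition state would be central does not hold: the transition state is early.

What do the frontier orbitals of the two partners offer you? The gap from the HOMO of partner B to the LUMO of partner A at B3LYP-D3(BJ)/def2-SVP, 6.8 eV, is larger than the gap from the HOMO of partner A to the LUMO of partner B at B3LYP-D3(BJ)/def2-SVP, 3.9 eV. And where does the charge go? At the saddle point, partner A has given up 0.18 e of charge at the transition state, and partner B has taken up 0.18 e of charge at the transition state.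

That leaves the energies. The setting, unless another is named: electronic energy with zero-point energy, ωB97M-V/def2-TZVP//B3LYP-D3(BJ)/def2-SVP, the gas phase, with a barrier measured from the complex of the two partners. Over the whole step you get a reaction energy that comes to -13.6 kcal/mol in electronic energy with zero-point energy between the minima at the two ends of the path at ωB97M-V/def2-TZVP//B3LYP-D3(BJ)/def2-SVP in the gas phase. And how high is the climb? Keeping the structures of the saddle point and of the minima on both sides as B3LYP-D3(BJ)/def2-SVP gave them, the barrier in electronic energy with zero-point energy above the complex of the two partners in the gas phase is 15.9 kcal/mol at B3LYP-D3(BJ)/def2-SVP, 19.0 kcal/mol at B3LYP/6-31G(d), 15.6 kcal/mol at B3LYP-D3(BJ)/6-31G(d), 19.0 kcal/mol at ωB97X-D/def2-TZVP and 19.9 kcal/mol at ωB97M-V/def2-TZVP. The blind forecast of 18.0 kcal/mol for the barrier in electronic energy with zero-point energy above the complex of the two partners at ωB97M-V/def2-TZVP//B3LYP-D3(BJ)/def2-SVP in the gas phase came out 1.9 kcal/mol too low, which counts as a hit.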